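What does the drawing settle before any energy is named? The dipole `C/[N+:1]([CH2-:8])=[CH:7]/C` has N1 between C7, which carries a methyl group, and C8, a bare methylene end. It meets either `CC(=O)O[CH:6]=[CH2:4]`, with an acetoxy group on C6, or `FC(F)(F)[CH:6]=[CH2:4]`, with a trifluoromethyl group on C6. In both alkenes C4 is a bare methylene end. The acetoxy reaction as drawn is `C/[N+:1]([CH2-:8])=[CH:7]/C.CC(=O)O[CH:6]=[CH2:4]>>CC(=O)O[C@H:6]1[C@H:7](C)[N:1](C)[CH2:8][CH2:4]1`, and the trifluoromethyl reaction is `C/[N+:1]([CH2-:8])=[CH:7]/C.FC(F)(F)[CH:6]=[CH2:4]>>C[N:1]1[CH2:8][CH2:4][C@@H:6](C(F)(F)F)[C@@H:7]1C`. C7-C6 forms and C8-C4 forms, so a ring of five atoms closes. C7-N1 and C6-C4 each drop to a single bond. The one change between the reactions stands directly on C6, an atom that gains a bond.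

What could one group on that atom do to the barrier? The forecaster reasoned that the dipole should react best with an alkene whose empty orbital lies low. The forecaster argued that the acetoxy group would push lone-pair density into the double bond and make a poorer partner. The forecaster reasoned that the trifluoromethyl group would deplete the double bond and lower its empty orbital. The forecaster expected the trifluoromethyl member to have the lower barrier by a moderate margin.

What follows is electronic energy at ωB97M-V/def2-TZVP on geometries from B3LYP-D3(BJ)/def2-SVP in the gas phase, with each barrier counted from the separated molecules, wherever nothing else is named. The blind forecast that the trifluoromethyl member would have the lower barrier holds: the barrier in electronic energy above the separated molecules at ωB97M-V/def2-TZVP//B3LYP-D3(BJ)/def2-SVP in the gas phase for the trifluoromethyl member, -5.0 kcal/mol, is lower than that for the acetoxy member, -0.8 kcal/mol. The blind forecast of 3.0 kcal/mol for the gap by which the trifluoromethyl member would lie below the other, both barriers taken in electronic energy above the separated molecules at ωB97M-V/def2-TZVP//B3LYP-D3(BJ)/def2-SVP in the gas phase, came out 1.2 kcal/mol too small, which counts as a hit. From one member to the other, the barrier in electronic energy above the separated molecules at ωB97M-V/def2-TZVP//B3LYP-D3(BJ)/def2-SVP in the gas phase of the acetoxy member lies 4.2 kcal/mol above that of the trifluoromethyl member.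

An energy gap alone leaves the geometry open, and the bonds have to be inspected one at a time. Bond orders are Wiberg bond orders in the IAO basis, at B3LYP-D3(BJ)/def2-SVP. The changed group stands on C6. The bond to ask about then is C7-C6. How long is it? C7-C6 at the transition state of the trifluoromethyl member, 2.56 Å, is longer than that bond at the transition state of the acetoxy member, 2.39 Å. How far has it come in bond order? The share of its change in bond order that C7-C6 has made at the transition state of the trifluoromethyl member, 15%, is smaller than that at the transition state of the acetoxy member, 24%.

And C8-C4, at the bare methylene end of the alkene? C8-C4 at the transition state of the trifluoromethyl member, 2.49 Å, and that bond at the transition state of the acetoxy member, 2.50 Å, are about the same. In bond order, C8-C4 has covered 19% of the way to its product bond order at the transition state of the trifluoromethyl member, while C8-C4 has covered 24% of the way to its product bond order at the transition state of the acetoxy member.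

How do the two new bonds stand within each member? C7-C6 at the transition state of the trifluoromethyl member, 2.56 Å, is longer than C8-C4, 2.49 Å, and at the transition state of the trifluoromethyl member, C8-C4 and C7-C6 are about equally far along. C7-C6 at the transition state of the acetoxy member, 2.39 Å, is shorter than C8-C4, 2.50 Å, and C8-C4 and C7-C6 are about equally far along at the transition state of the acetoxy member. Where on the path do these structures lie? The transition state is early in both members.

Where does each step end? The reaction energy in electronic energy between the separate, relaxed molecules of the two sides at ωB97M-V/def2-TZVP//B3LYP-D3(BJ)/def2-SVP in the gas phase for the acetoxy member, -71.3 kcal/mol, is higher than that for the trifluoromethyl member, -76.5 kcal/mol. One check on the barriers remains, on the method that supplied the geometries. The barrier in electronic energy above the separated molecules at B3LYP-D3(BJ)/def2-SVP in the gas phase for the trifluoromethyl member, -9.1 kcal/mol, is lower than that for the acetoxy member, -4.4 kcal/mol.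

And the C7-C6 distance at the transition state, set beside the barrier?

In this pair the lower barrier in electronic energy above the separated molecules at ωB97M-V/def2-TZVP//B3LYP-D3(BJ)/def2-SVP in the gas phase goes with the longer C7-C6 distance at the transition state.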